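`C[S@H+:3][Si-:7](c1ccccc1)c1ccccc1`

The bonds to be made and broken, Si7-H3 and S3-H3, are read off the drawn reaction: `C[S@H+:3][Si-:7](c1ccccc1)c1ccccc1>>C[S:3][SiH:7](c1ccccc1)c1ccccc1`. The step drawn here, read from left to right, is a shift of a hydrogen from sulfur to silicon in the Lewis adduct of a silylene with a single thiol molecule, the second half of the insertion into the S-H bond, computed in the gas phase. On the left stands `C[S@H+:3][Si-:7](c1ccccc1)c1ccccc1`, a molecule of net charge zero that carries two formal charges of opposite sign. S3 bears the formal positive charge and has three neighbours: the carbon of a methyl group, H3 and Si7. Si7 bears the formal negative charge and has three neighbours as well: S3 and one ring carbon from each of two phenyl groups. Each phenyl group is an unsubstituted six-membered ring joined to Si7 through a single ring carbon. Si7 bears no hydrogen on this side, and H3 is the one hydrogen on S3. On the right stands `C[S:3][SiH:7](c1ccccc1)c1ccccc1`, an isomer of the reactant with no formal charge on any atom. It is a diphenylsilane that carries a methylthio group on silicon. S3 now has two neighbours, the methyl carbon and Si7, and bears no hydrogen. Si7 has four neighbours: S3, the former H3 and the two phenyl ring carbons. H3 is the one hydrogen on Si7. As drawn, one bond forms and one breaks: Si7-H3 is the new bond, and S3-H3 is lost. H3 passes from S3 to Si7. The two levels differ in how the energy is computed, not in the structures: the geometries are those of B3LYP-D3(BJ)/def2-SVP; a reaction energy is the difference between the reactant and the product, each at its lowest located minimum; the energies are electronic, in the gas phase. From B3LYP-D3(BJ)/def2-SVP to ωB97M-V/def2-TZVP this step's reaction energy goes from -47.1 kcal/mol to -49.8 kcal/mol, a shift of -2.7 kcal/mol. Over 141 counted steps of this class, shifts run from -2.5 kcal/mol to -0.9 kcal/mol in eight cases of ten, with a median of -1.7 kcal/mol; this step, one of those counted, lies under that span. With a further step of this class in hand, its reaction energy at B3LYP-D3(BJ)/def2-SVP less 1.7 kcal/mol stands for the one at ωB97M-V/def2-TZVP, give or take 0.8 kcal/mol, that span's farthest reach from its median; the margin tells how well the one level can stand in for the other in this class, not how accurate either is. For this step the rule yields -47.1 kcal/mol less 1.7 kcal/mol, that is -48.8 kcal/mol; the calculation at ωB97M-V/def2-TZVP has -49.8 kcal/mol; the two values lie 1.0 kcal/mol apart, outside the margin; the rule aside, 2.7 kcal/mol separates the value at B3LYP-D3(BJ)/def2-SVP from the value at ωB97M-V/def2-TZVP.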